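In `C[C:7]1=[C:6](C2CCC2)[CH2:8]O[CH2:5]1>>C[c:7]1[c:6](C2CCC2)[cH:8]o[cH:5]1.[H][H]`, the bonds to be made and broken are these: H8-H5 forms, H8-C8 breaks and C5-H5 breaks. The step drawn here, read from left to right, is a loss of dihydrogen from a five-membered ring (a 1,4-elimination across the ring).

The ring of the reactant holds five atoms: C5, C6, C7, C8 and the oxygen. C8 and C5 each stand next to that oxygen, and each gives up one hydrogen, H8 from C8 and H5 from C5. C6 carries the cyclobutyl group and C7 the methyl group. C6 and C7 are joined by the double bond of the reactant. In the product, C8-C6 and C7-C5 gain double-bond character, and C6-C7 drops to a single bond.

Three questions are open. How high is the saddle point at which H8 and H5 meet? How does that height read when the structures stay the same and the energy is computed another way? And where does the step end, relative to its start?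

Read every energy as electronic energy at ωB97M-V/def2-TZVP on geometries from B3LYP-D3(BJ)/def2-SVP in the gas phase unless the sentence names something else, and every barrier as measured from the reactant at its lowest located minimum. The calculation finds for this step a 54.7 kcal/mol barrier at ωB97M-V/def2-TZVP//B3LYP-D3(BJ)/def2-SVP in the gas phase, in electronic energy, above the reactant at its lowest located minimum.

That is one number for one saddle point, and the same structures can be given other energies. Level after level on the same structures (the saddle point and the minima on both sides, from B3LYP-D3(BJ)/def2-SVP), the barrier in electronic energy above the reactant at its lowest located minimum in the gas phase reads 51.8 kcal/mol at B3LYP-D3(BJ)/def2-SVP, 56.3 kcal/mol at B3LYP/6-31G(d), 56.9 kcal/mol at M06-2X/6-31G(d), 55.0 kcal/mol at ωB97X-D/def2-SVP and 54.7 kcal/mol at ωB97M-V/def2-TZVP.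

Each of these can be set against the level that produced the geometries. One at a time, in electronic energy in the gas phase, the change from B3LYP-D3(BJ)/def2-SVP to B3LYP/6-31G(d)//B3LYP-D3(BJ)/def2-SVP raises the barrier, counted from the reactant at its lowest located minimum, by 4.5 kcal/mol. Likewise, in electronic energy in the gas phase, the change from B3LYP-D3(BJ)/def2-SVP to M06-2X/6-31G(d)//B3LYP-D3(BJ)/def2-SVP raises the barrier, counted from the reactant at its lowest located minimum, by 5.1 kcal/mol. In the same way, in electronic energy in the gas phase, the change from B3LYP-D3(BJ)/def2-SVP to ωB97X-D/def2-SVP//B3LYP-D3(BJ)/def2-SVP raises the barrier, counted from the reactant at its lowest located minimum, by 3.2 kcal/mol.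

The medium is the last thing varied in the calculation, with two continuum treatments for each of two solvents. For the first solvent, at B3LYP-D3(BJ)/def2-SVP, in electronic energy, a conductor-like polarizable continuum model of acetonitrile in place of the gas phase moves the barrier, counted from the reactant at its lowest located minimum, by 0.0 kcal/mol, which counts as about the same, and at B3LYP-D3(BJ)/def2-SVP, in electronic energy, the SMD (solvation model based on density) continuum model of acetonitrile in place of the gas phase moves the barrier, counted from the reactant at its lowest located minimum, by 0.0 kcal/mol, which counts as about the same. For the second solvent, at B3LYP-D3(BJ)/def2-SVP, in electronic energy, a conductor-like polarizable continuum model of toluene in place of the gas phase moves the barrier, counted from the reactant at its lowest located minimum, by 0.0 kcal/mol, which counts as about the same, and at B3LYP-D3(BJ)/def2-SVP, in electronic energy, the SMD (solvation model based on density) continuum model of toluene in place of the gas phase moves the barrier, counted from the reactant at its lowest located minimum, by 0.2 kcal/mol, which counts as about the same.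

That leaves the end of the path, where the ring product and dihydrogen stand apart.

The step ends with a 12.8 kcal/mol reaction energy at B3LYP-D3(BJ)/def2-SVP in the gas phase, in electronic energy, between the minima at the two ends of the path. The path shows a 14.0 kcal/mol reaction energy at ωB97M-V/def2-TZVP//B3LYP-D3(BJ)/def2-SVP in the gas phase, in electronic energy, between the minima at the two ends of the path.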